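Before trusting a number for a reaction, I want to know which bonds it touches. The reactant `C[c:3]1[c:7](O)o[cH:8][cH:6]1` is a furan ring that carries a methyl group on C3 and a hydroxyl group on C7; the product `C[C:3]1=[CH:6][C@@H:8]2O[C@@:7]21O` holds two fused rings. Reading the two drawings side by side, C7-C8 forms, and with the ring oxygen that sits between these two carbons it closes a three-membered ring. The drawing of the product also places a double bond at C3-C6, while C7-C3 and C8-C6 are drawn single there. Which other reactions change the same bonds, and what do the members share?

The members of the class share this much: C7-C8 forms, and C7-C3 and C3-C6 and C8-C6 change their bond order, from one reactant molecule, in the RGD1 data set, computed anew at B3LYP-D3(BJ)/def2-SVP. Nothing else is shared by rule. The numbers of the class are counted over the 39 reactions of this class from the RGD1 data set that we have computed anew, each with a path of our own that joins its two ends.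

A set of neighbours is only useful if one knows how well it speaks for its own. How close does the card come when it is tested on itself? That question needs a convention for the energies: barriers are counted from the minimum at the reactant end of the path; unless something else is named they are given in electronic energy, in the gas phase, at ωB97M-V/def2-TZVP//B3LYP-D3(BJ)/def2-SVP. The test over the set yields a mean absolute error of 5.7 kcal/mol for the card's own estimate of the barrier in electronic energy (the median of the other members), each member left out in turn. How often does the estimate land close by? Counted over the same set, for 23% of the members the left-out estimate lies within two kcal/mol of the calculated barrier.

With that caution in hand, where does the set itself lie? Its anchor is a median barrier of the class of 86.2 kcal/mol in electronic energy above the minimum at the reactant end of the path. The companion figure for the two ends of the path is a median reaction energy of the class of 57.2 kcal/mol in electronic energy. A median is a median, and it is not this reaction's barrier.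

What, then, does the card say for the case at hand, and how did that figure fare? In the comparison, the class card's estimate of 86.1 kcal/mol for the barrier in electronic energy above the minimum at the reactant end of the path at ωB97M-V/def2-TZVP//B3LYP-D3(BJ)/def2-SVP in the gas phase, made without this reaction, came out 5.9 kcal/mol too low.

What does the path of this molecule itself give? The calculation finds a 92.0 kcal/mol barrier in electronic energy above the minimum at the reactant end of the path at ωB97M-V/def2-TZVP//B3LYP-D3(BJ)/def2-SVP in the gas phase. For the bicyclic product against the furan it gives a reaction energy of 63.0 kcal/mol in electronic energy between the minima at the two ends of the path at ωB97M-V/def2-TZVP//B3LYP-D3(BJ)/def2-SVP in the gas phase. Where along the path does the saddle point lie? By the analysis of the path, the transition state is early.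

The lengths remain. How far apart are the two carbons when the new bond is being made? Over the set, the saddle points have a median C7-C8 length of 1.86 Å at the transition states of the class, framed by a 10th-percentile C7-C8 length of 1.82 Å and a 90th-percentile C7-C8 length of 1.94 Å. The reacting atoms C7 and C8 at this molecule's own transition state form a ring of three atoms with the bridging oxygen, and the optimised structure has a C7-C8 distance of 1.88 Å at the transition state. Set against that value, the class card's estimate of 1.86 Å for C7-C8 at the transition state, made without this reaction, came out 0.02 Å too short.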